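At the reactant end of the path stands `c1ccc([C:7]([S:8][CH2:2][CH:4]=[CH2:3])=[CH2:6])nc1`, an allyl vinyl sulfide that carries a pyridine ring on C7. Sulfur S8 links a vinyl unit and an allyl unit. On one side it is bonded to C7, which is doubly bonded to the terminal methylene C6. On the other side it is bonded to the allylic methylene C2, which is joined to C4, and C4 is doubly bonded to the terminal methylene C3. The product is `c1ccc([C:7](=[S:8])[CH2:6][CH2:3][CH:4]=[CH2:2])nc1`. Reading the one structure against the other gives the list of changes. C6-C3 forms. S8-C2 breaks. C7-S8 rises to a double bond, as does C2-C4. C6-C7 drops to a single bond, and so does C4-C3. The pyridine ring is drawn alike on both sides. In the whole, the reaction is `c1ccc([C:7]([S:8][CH2:2][CH:4]=[CH2:3])=[CH2:6])nc1>>c1ccc([C:7](=[S:8])[CH2:6][CH2:3][CH:4]=[CH2:2])nc1`.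

The six atoms C6, C7, S8, C2, C4 and C3 are all that take part, and at the transition state they form a ring of six atoms, in the boat shape. What the drawn structures leave open can be put as questions. Does the path run through any intermediate? Where along the bond changes does the transition state lie? How far have C6-C3 and S8-C2 each come at that place? And how high is the barrier?

Two conventions are needed for what comes next. For the energies, the level is B3LYP-D3(BJ)/def2-SVP in the gas phase and the energies are given in electronic energy, unless something else is named; a barrier is counted from the minimum at the reactant end of the path. For the bonds, by bond order is meant the Wiberg bond order in the IAO basis.

On the matter of an intermediate, the path runs in one stage. The path is therefore followed here as one continuous climb and descent, with attention on the two bonds that are drawn differently at its ends, namely the gap between the two terminal methylene carbons and the link from sulfur to the allylic carbon. At a point on the reactant side of the summit, 25% into the stretch of the path in which the bonds change, the electronic energy at B3LYP-D3(BJ)/def2-SVP in the gas phase stands at 14.7 kcal/mol above the minimum at the reactant end of the path; C6-C3 is 2.52 Å long (bond order 0.11), S8-C2 is 2.15 Å long (0.73).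

The next place to look at the same two distances is the top of the profile. As to its position, the transition state comes at 51% of the stretch of the path in which the bonds change, and judged by how far the bond changes have come, the transition state is central. At this place, 51% into the stretch of the path in which the bonds change, the electronic energy at B3LYP-D3(BJ)/def2-SVP in the gas phase stands at 20.5 kcal/mol above the minimum at the reactant end of the path; C6-C3 is 2.21 Å long (bond order 0.38), S8-C2 is 2.41 Å long (0.42).

How the two bonds are placed along the path is given separately for each of them: S8-C2 reaches half of its change at 47% of the stretch of the path in which the bonds change, and C6-C3 reaches half of its change at 57% of that stretch.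

There remains the height of the summit. At the level of the geometry the calculation gives a barrier in electronic energy above the minimum at the reactant end of the path at B3LYP-D3(BJ)/def2-SVP in the gas phase that comes to 20.5 kcal/mol. A single-point evaluation on the same structures yields a barrier in electronic energy above the minimum at the reactant end of the path at ωB97M-V/def2-TZVP//B3LYP-D3(BJ)/def2-SVP in the gas phase that comes to 28.4 kcal/mol.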